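`C/[C:7]([N:6]=[N+:2]=[N-:3])=[N:5]\c1ccc(-c2ccccc2F)cc1`

Across this series the reacting atoms carry the same neighbours. C7 bears a methyl group and is double-bonded to N5; a chain of three nitrogen atoms, N6, N2 and N3, hangs from C7 through N6, with a formal positive charge on N2 and a formal negative charge on N3. N5 bears a benzene ring, and on that ring, at the carbon opposite the one bonded to N5, sits the group that varies. It is a 2-fluorophenyl group in `C/[C:7]([N:6]=[N+:2]=[N-:3])=[N:5]\c1ccc(-c2ccccc2F)cc1`, an ethoxy group in `CCOc1ccc(/[N:5]=[C:7](\C)[N:6]=[N+:2]=[N-:3])cc1`, an ethyl group in `CCc1ccc(/[N:5]=[C:7](\C)[N:6]=[N+:2]=[N-:3])cc1` and a formyl group in `C/[C:7]([N:6]=[N+:2]=[N-:3])=[N:5]\c1ccc(C=O)cc1`. None of the four groups is bonded to a reacting atom: the benzene ring stands between each of them and N5.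

The labelled reaction of the 2-fluorophenyl member displays what all four share: `C/[C:7]([N:6]=[N+:2]=[N-:3])=[N:5]\c1ccc(-c2ccccc2F)cc1>>C[c:7]1[n:6][n:2][n:3][n:5]1-c1ccc(-c2ccccc2F)cc1`. N5-N3 forms as the new bond. Nothing is drawn as breaking: C7-N6, N5-C7 and N2-N3 persist into the product as links of the new ring. That product, `Cc1nnnn1-c1ccc(-c2ccccc2F)cc1`, holds a five-membered ring of one carbon and four nitrogen atoms, with the methyl group on the carbon and the substituted benzene ring on a nitrogen.

The four groups fall into two pairs as drawn. In the ethoxy and ethyl members a saturated two-carbon chain is present, joined to the benzene ring through oxygen in one case and directly in the other. In the 2-fluorophenyl and formyl members the atom attached to the benzene ring is an unsaturated carbon: a ring carbon of a second benzene ring, with fluorine on the neighbouring position, or the carbon of a carbon-oxygen double bond.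

Three questions are open. How high is the barrier to this closure in each member, and how much does it differ between them? Does the energy of the whole reaction change from member to member? And what do the two atoms that join, N5 and N3, look like at the transition state, in distance and in charge?

Energies enter here, and energies are given in electronic energy at ωB97M-V/def2-TZVP//B3LYP-D3(BJ)/def2-SVP in the gas phase, unless something else is named, and a barrier is counted from the minimum at the reactant end of the path. Starting with the 2-fluorophenyl and ethoxy members, the barrier in electronic energy above the minimum at the reactant end of the path at ωB97M-V/def2-TZVP//B3LYP-D3(BJ)/def2-SVP in the gas phase for the 2-fluorophenyl member, 14.9 kcal/mol, and that for the ethoxy member, 14.4 kcal/mol, are about the same. The ethyl and formyl members make the second pair: the barrier in electronic energy above the minimum at the reactant end of the path at ωB97M-V/def2-TZVP//B3LYP-D3(BJ)/def2-SVP in the gas phase for the ethyl member, 14.7 kcal/mol, and that for the formyl member, 15.5 kcal/mol, are about the same. Over the whole set the calculation finds a range of 1.1 kcal/mol between the lowest and the highest value of the barrier in electronic energy above the minimum at the reactant end of the path at ωB97M-V/def2-TZVP//B3LYP-D3(BJ)/def2-SVP in the gas phase in the series.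

The next quantity is the energy of the reaction as a whole, from the open chain to the closed ring. Closing the ring in the 2-fluorophenyl case comes with a reaction energy for the 2-fluorophenyl member of -18.1 kcal/mol in electronic energy between the minima at the two ends of the path at ωB97M-V/def2-TZVP//B3LYP-D3(BJ)/def2-SVP in the gas phase. The ethoxy case has a reaction energy for the ethoxy member of -19.6 kcal/mol in electronic energy between the minima at the two ends of the path at ωB97M-V/def2-TZVP//B3LYP-D3(BJ)/def2-SVP in the gas phase. With the ethyl group on the ring, the computed result is a reaction energy for the ethyl member of -18.8 kcal/mol in electronic energy between the minima at the two ends of the path at ωB97M-V/def2-TZVP//B3LYP-D3(BJ)/def2-SVP in the gas phase. The formyl case carries a reaction energy for the formyl member of -16.3 kcal/mol in electronic energy between the minima at the two ends of the path at ωB97M-V/def2-TZVP//B3LYP-D3(BJ)/def2-SVP in the gas phase.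

That leaves the transition state. The bond orders are of Wiberg's kind, in the IAO basis and the charges are IAO charges, at B3LYP-D3(BJ)/def2-SVP. How far along the closure does the saddle point stand? The transition state is early in all four members. The optimised structures have an N5-N3 distance of 2.17 Å at the transition state of the 2-fluorophenyl member and an N5-N3 distance of 2.18 Å at the transition state of the ethoxy member. The remaining pair shows an N5-N3 distance of 2.17 Å at the transition state of the ethyl member and an N5-N3 distance of 2.14 Å at the transition state of the formyl member.

One quantity remains: the charge on N5, the atom that bears the benzene ring, and on N3, the end of the chain. The 2-fluorophenyl case carries -0.24 e on N5 at the transition state of the 2-fluorophenyl member and -0.07 e on N3. The ethoxy case has -0.24 e on N5 at the transition state of the ethoxy member and -0.07 e on N3. In the ethyl case the calculation places -0.24 e on N5 at the transition state of the ethyl member and -0.07 e on N3. The formyl case shows -0.24 e on N5 at the transition state of the formyl member and -0.06 e on N3.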